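The question is how high the barrier of the reaction `c1c2c(C[N:1](CO2)C2CC2)c2c(oc3c2c(=O)oc2cc(ccc23)O)c1.[CH3:6][Br:2]>>O=c1oc2cc(O)ccc2c2oc3ccc4c(c3c12)C[N@+:1](C1CC1)([CH3:6])CO4.[Br-:2]` stands and how long N1-C6 and C6-Br2 are at its transition state. The forecaster could see the structures and the list of bonds that change; it could see no number of the calculation. The drawing shows a displacement of halide from an alkyl halide by a tertiary amine. In the substrate N1 carries a cyclopropyl group and two methylene groups, and one of these methylene groups is bonded to an oxygen. C6 is the methyl carbon of the bromomethane, and two bonds change: N1-C6 forms and C6-Br2 breaks.

The forecaster reasoned that a neutral pair becomes a cation and an anion, so the transition state should have to pay for the growing separation of charge. It argued that the oxygen next to the methylene neighbour of N1 should pull density from the lone pair. It reasoned that the cyclopropyl group should be a weaker donor than an ordinary alkyl group. The forecaster thought that the benzylic methylene should add a little further withdrawal. N1 would then be a poorer nucleophile than the nitrogen of a simple tertiary amine. The forecaster thought that bromide as a good leaving group and the large fused framework should work the other way. From that balance it expected one figure for the barrier. It also expected the carbon-bromine bond to be clearly stretched at the saddle point and the forming nitrogen-carbon bond to remain clearly longer than in the product.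

The energies and structures come from a neural network potential, OrbMol v2. The measure is gas-phase electronic energy, from the two partners' complex, unless noted. For the step as drawn, the calculation arrives at a barrier that comes to 31.5 kcal/mol. The blind guess of 22.0 kcal/mol for the barrier ended up 9.5 kcal/mol too low. The path began from a single starting conformer.

Now the geometry. The two outer structures supply the scale, with C6-Br2 measuring 1.94 Å at the start of the path and N1-C6 measuring 1.49 Å at the path's end. The saddle point itself has N1-C6-Br2 at 179° at the transition state. The charges and the Wiberg bond orders come from GFN2-xTB. The optimised structure there carries an N1-C6 bond order of 0.39 at the saddle point and a C6-Br2 bond order of 0.54. For the breaking bond, the computed structure has C6-Br2 of length 2.50 Å at the transition state, and the guess of 2.50 Å for C6-Br2 turned out right to the printed digit. The forming bond comes out with N1-C6 at 1.92 Å in the transition structure. The forecast of 2.05 Å for N1-C6 proved 0.13 Å too long. The potential was fitted to ωB97M-V in def2-TZVPD.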